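Exam question: for the step `COC(OC)[C:4](=[O:7])[CH2:2][SiH3:3]>>COC(OC)[C:4]([O:7][SiH3:3])=[CH2:2]`, how high is the barrier, how long are the two bonds to silicon at the transition state, and where on the path does that transition state stand?

The forecaster could see the structures, the bonds that change, the level and the medium; it could see no number of the calculation. The drawing puts Si3 on the methylene carbon C2. C2 is joined to the carbonyl carbon C4, and C4 bears O7 and the dimethoxymethyl group. On the right of the arrow, Si3 sits on O7. The Si3-O7 bond forms and the Si3-C2 bond breaks, while C4-O7 drops to a single bond and C2-C4 rises to a double bond. As drawn, from left to right, this step is a 1,3-shift of a silyl group from carbon to oxygen.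

The forecaster pictured silicon passing from carbon to oxygen through a roughly trigonal-bipyramidal arrangement. The forecaster argued that silicon accepted hypercoordination readily, and it argued that the carbon-silicon bond to be broken was strong. It weighed these two points and guessed one value for the barrier. The forecaster reasoned that the silicon-carbon bond should be only moderately stretched at the saddle point. It expected the silicon-oxygen bond there to be noticeably longer than in the product, and it guessed one value for each distance. It expected both partial bonds to be present at the saddle point, and it judged the transition state central.

Now the answer, beginning with the bond that breaks. The calculation starts this bond with Si3-C2 measuring 1.90 Å at the reactant end of the path. Next comes Si3-C2 measuring 2.26 Å at the transition state, and the forecast of 2.25 Å for Si3-C2 was 0.01 Å too short, which counts as a hit.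

The bond that forms ends with Si3-O7 measuring 1.68 Å at the product end of the path. The computed geometry also holds Si3-O7 measuring 1.94 Å at the transition state, and the forecast of 2.05 Å for Si3-O7 was 0.11 Å too long, which counts as a hit.

Distances are one measure of progress, and bond orders are another. Bond orders are Wiberg bond orders in the IAO basis and charges are IAO charges, at B3LYP-D3(BJ)/def2-SVP. The two bonds to silicon carry a bond order of 0.44 for Si3-O7 at the transition state and a bond order of 0.41 for Si3-C2. The two bonds of the carbon and oxygen frame carry a bond order of 1.39 for C2-C4 and a bond order of 1.39 for C4-O7. The two forming and breaking bonds have made 55% of their change in bond order on average, and Si3-C2 and Si3-O7 are about equally far along at the transition state. As for where the saddle point lies on the path, the blind forecast that the transition state would be central holds: the saddle point is central.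

The energies remain. Energies are given in enthalpy at ωB97M-V/def2-TZVP//B3LYP-D3(BJ)/def2-SVP in the gas phase and a barrier is counted from the minimum at the reactant end of the path, unless something else is named. For the whole step the computed result is a -9.5 kcal/mol reaction energy in enthalpy between the minima at the two ends of the path at ωB97M-V/def2-TZVP//B3LYP-D3(BJ)/def2-SVP in the gas phase. The climb to the saddle point comes out as a 27.2 kcal/mol barrier in enthalpy above the minimum at the reactant end of the path at ωB97M-V/def2-TZVP//B3LYP-D3(BJ)/def2-SVP in the gas phase, and the blind forecast of 32.0 kcal/mol for the barrier in enthalpy above the minimum at the reactant end of the path at ωB97M-V/def2-TZVP//B3LYP-D3(BJ)/def2-SVP in the gas phase was 4.8 kcal/mol too high.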